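Here is the problem as it is set. You are given the step `CN(N)[C:1](N)([C-:2]=[NH2+:8])[O:3]C>>CN(N)/[C:1](N)=[C:2](\[O:3]C)[NH2:8]`, in which a methoxy group changes its carbon. How high is the barrier, and how long are C2-O3 and C1-O3 at the transition state? The convention for the answer is this: unless something else is named, an energy here is an electronic energy at B3LYP-D3/TZVP in the gas phase, and a barrier is counted from the reactant as the data set optimised it on its own. The RGD1 data set gives the energies, at B3LYP-D3/TZVP; ours, on the set's geometries, are the bond orders and charges, at B3LYP-D3(BJ)/def2-SVP; the set assigned the saddle point to this reaction with a trained classifier, and it reports no path followed from it at a DFT level.

Now the solution, and you begin with the drawings. What does C1 carry in the reactant? It carries an amino group, a methylhydrazino group, the methoxy oxygen O3 and the neighbouring carbon C2. C2 is drawn with a negative formal charge and a double bond to N8, which is drawn with a positive one. What does the product show? O3 sits on C2, N8 is a plain amino nitrogen, and a double bond is drawn between the two carbons. So two bonds must change as drawn: C2-O3 forms and C1-O3 breaks. The atoms C1, C2 and O3 make up a ring of three atoms at the transition state.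

How would you estimate the numbers from the drawings alone? A forecaster who saw only the structures reasoned that positive character developing at C1 would be spread over the two nitrogen substituents there. It thought of C2 as a carbene-type carbon that would accept the migrating oxygen readily. The forecaster argued that the oxygen should nevertheless have to pivot and give up some conjugation (the latter a mistake, since O3 is bonded only to saturated carbons in the reactant and has no π conjugation to lose), so that the activation would lie between that of a hydride shift and that of a plain alkyl migration. The forecaster expected the product to be much the more stable side. From this it inferred that the saddle point should come early, that the breaking bond would be stretched only a little, and that the forming bond would still be long.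

What does the oxygen look like at the saddle point? The calculation gives lengths of 1.90 Å for C2-O3 and 1.99 Å for C1-O3 at the transition state. On the forming bond: the forecast of 2.05 Å for C2-O3 was 0.15 Å too long, which counts as a hit. On the breaking bond: the forecast of 1.85 Å for C1-O3 was 0.14 Å too short, which counts as a hit.

How far has each bond changed there? You need a definition for that question: bond orders are Wiberg bond orders in the IAO basis and charges are IAO charges, at B3LYP-D3(BJ)/def2-SVP on the data set's geometries. The calculation gives a bond order of 0.41 for C2-O3 at the transition state and a bond order of 0.28 for C1-O3. As shares of the whole change: C2-O3 stands at 40% of its change in bond order, and C1-O3 stands at 76% of its change in bond order. On the position of the saddle point, this is a central transition state. That is later than the forecaster expected, with C1-O3 further broken than it had guessed.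

How high is the climb? The calculation gives a barrier of 16.1 kcal/mol in electronic energy at B3LYP-D3/TZVP in the gas phase (above the reactant as the data set optimised it on its own). On this height: the blind forecast of 18.0 kcal/mol for the barrier in electronic energy at B3LYP-D3/TZVP in the gas phase (above the reactant as the data set optimised it on its own) was 1.9 kcal/mol too high, which counts as a hit.

And where does the product lie? For the step as a whole the calculation gives a reaction energy of -30.2 kcal/mol in electronic energy at B3LYP-D3/TZVP in the gas phase (between the molecules of the two sides, each as the data set optimised it on its own). For the way back it gives a 46.3 kcal/mol reverse barrier in electronic energy at B3LYP-D3/TZVP in the gas phase (above the product as the data set optimised it on its own).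

The answer: a barrier of 16.1 kcal/mol in electronic energy at B3LYP-D3/TZVP in the gas phase (above the reactant as the data set optimised it on its own); C2-O3 at 1.90 Å and C1-O3 at 1.99 Å at the transition state.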